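`CC[N+:3](=[CH2:8])[O-:4].COCC[C:2]#[CH:7]>>CC[N:3]1[CH2:8][CH:7]=[C:2](CCOC)[O:4]1`

`CC[N+:3](=[CH2:8])[O-:4].COC(=O)OC[C:2]#[CH:7]>>CC[N:3]1[CH2:8][CH:7]=[C:2](COC(=O)OC)[O:4]1`

Taken from left to right as drawn, the one reaction is a 1,3-dipolar cycloaddition of a nitrone to an alkyne and so is the other.

One group is swapped between the two reactions and nothing else: the methoxymethyl member carries a methoxymethyl group where the methoxycarbonyloxy member carries a methoxycarbonyloxy group. In the methoxymethyl member that group is joined through its carbon; in the methoxycarbonyloxy member it is joined through an oxygen, and that oxygen bears a carbonyl carbon with a methoxy group on it. Left-hand side, both members: two separate molecules. One is the nitrone, with C8 double-bonded to N3, and with O4 and an ethyl group also on N3; formal plus on N3, formal minus on O4. The other is a terminal alkyne, C2 triple-bonded to C7, with a hydrogen on C7 and a methylene carbon on C2. Right-hand side: one molecule with a ring of five atoms, N3, C8, C7, C2 and O4. New on the right are C8-C7 and O4-C2. C8-N3 drops to a single bond, C7-C2 drops to a double bond, and the two formal charges are gone. The changed group stands on the methylene carbon attached to C2, on both sides of the arrow. It sits on no atom whose bonds change and next to none: that methylene carbon lies between it and C2.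

Two reaction energies within 1.0 kcal/mol of each other are too close to call; otherwise the more negative one is named as the lower; reactants and products keep their gas-phase structures, and the solvent model is applied to these in a single-point calculation; only the medium changes; the reaction energies stay electronic and at B3LYP-D3(BJ)/def2-SVP; one definition serves both members: right-hand side less left-hand side, taken between the separate, relaxed molecules of the two sides.

Taken in the gas phase, the reaction energy is -50.8 kcal/mol in the methoxymethyl member's case and -53.1 kcal/mol in the methoxycarbonyloxy member's: a difference of 2.3 kcal/mol, and the methoxycarbonyloxy member lies lower.

The reaction energies in a conductor-like polarizable continuum model of toluene are -48.5 kcal/mol (the methoxymethyl member) and -50.0 kcal/mol (the methoxycarbonyloxy member), so that the methoxycarbonyloxy member lies 1.5 kcal/mol lower.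

The difference, the methoxycarbonyloxy member's reaction energy less the methoxymethyl member's, is what a formal exchange would cost or give: the methoxycarbonyloxy member's reaction forwards together with the methoxymethyl member's backwards.

As the medium changes, the methoxymethyl member's reaction energy shifts by +2.3 kcal/mol, the methoxycarbonyloxy member's by +3.1 kcal/mol; the difference was -2.3 kcal/mol and becomes -1.5 kcal/mol: a change of 0.8 kcal/mol.

For this class the count runs over 301 pairs, which draw on 307 reactions: by size, reaction energies shift by 2.9 kcal/mol in the median and differences change by 0.2 kcal/mol; eight in ten differences change by no more than 0.5 kcal/mol; a lower member can be named in the gas phase in 193 pairs: in the conductor-like model of toluene the same member is lower in 183, the other in none, and the call is too close in 10; this pair is part of that count.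

In the case of one more pair from this class, take the difference in the conductor-like model of toluene to be its value in the gas phase: within 0.5 kcal/mol of that value eight times out of ten; in 183 of the 193 ranked pairs the lower member stays the same; one reaction energy alone shifts by 2.9 kcal/mol in the median, at least double the 0.2 kcal/mol of a difference; the 0.5 kcal/mol reflects how the differences scatter, not how accurate the continuum model is.

This pair's own difference changes by 0.8 kcal/mol between the two settings, outside the rule's 0.5 kcal/mol; the methoxycarbonyloxy member stays the lower member, in the gas phase and in the conductor-like model of toluene.

How often such an estimate holds was counted on some computed cases of the class; for further cases it may hold less often.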